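I start with what the drawing tells me. The diene is `CC/[CH:3]=[CH:2]/[CH:8]=[CH2:9]`. C3 carries an ethyl group, C9 is a bare methylene end, and C2 and C8 sit between them. The partner is `O=C/[CH:5]=[CH:4]/Cl`. C4 bears the chlorine, C5 bears the aldehyde group, and a double bond joins them.

Now the product, `CC[C@H:3]1[CH:2]=[CH:8][CH2:9][C@@H:5](C=O)[C@@H:4]1Cl`. It holds a ring of six carbons as drawn. I trace the changes. C9-C5 forms. C3-C4 forms. That makes two new bonds. C9-C8 drops to a single bond. C2-C3 drops to a single bond. C5-C4 drops to a single bond. C8-C2 rises to a double bond. The chlorine on C4 ends up next to the ethyl-bearing C3. The aldehyde on C5 ends up next to the methylene C9.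

At the saddle point the reacting atoms form a ring of six atoms, the approach is endo, and the diene is s-cis. That saddle point and the minima on both sides were optimised at B3LYP-D3(BJ)/def2-SVP in the gas phase. All other levels are single points on those geometries.

What do I want to know? How high is the barrier? And how does its value differ when I name another level for the same saddle point? I fix the convention before any energy: energies are given in electronic energy at B3LYP-D3(BJ)/def2-SVP in the gas phase, unless something else is named, and a barrier is counted from the separated molecules.

I take the shifts one level at a time, starting with the neighbour that has the same functional name. Here, in electronic energy in the gas phase, the change from B3LYP-D3(BJ)/def2-SVP to B3LYP/6-31G(d)//B3LYP-D3(BJ)/def2-SVP raises the barrier, counted from the separated molecules, by 11.8 kcal/mol (this shift includes the effect of dropping the dispersion correction). I keep that basis set and put the correction term back: in electronic energy in the gas phase, the change from B3LYP-D3(BJ)/def2-SVP to B3LYP-D3(BJ)/6-31G(d)//B3LYP-D3(BJ)/def2-SVP moves the barrier, counted from the separated molecules, by 0.0 kcal/mol, which counts as about the same. On to another name: in electronic energy in the gas phase, the change from B3LYP-D3(BJ)/def2-SVP to PBE0-D3(BJ)/def2-TZVP//B3LYP-D3(BJ)/def2-SVP raises the barrier, counted from the separated molecules, by 2.4 kcal/mol. Then the last family, with its first basis set: in electronic energy in the gas phase, the change from B3LYP-D3(BJ)/def2-SVP to ωB97X-D/6-311+G(d,p)//B3LYP-D3(BJ)/def2-SVP raises the barrier, counted from the separated molecules, by 6.7 kcal/mol. With its second basis set, in electronic energy in the gas phase, the change from B3LYP-D3(BJ)/def2-SVP to ωB97X-D/def2-TZVP//B3LYP-D3(BJ)/def2-SVP raises the barrier, counted from the separated molecules, by 9.2 kcal/mol.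

Those are the shifts. What are the barriers themselves? I set them side by side in one line: on the geometries optimised at B3LYP-D3(BJ)/def2-SVP, the saddle point's and those of the minima on both sides, the barrier in electronic energy above the separated molecules in the gas phase comes to 9.9 kcal/mol at B3LYP-D3(BJ)/def2-SVP, 21.8 kcal/mol at B3LYP/6-31G(d), 9.9 kcal/mol at B3LYP-D3(BJ)/6-31G(d), 12.3 kcal/mol at PBE0-D3(BJ)/def2-TZVP, 16.7 kcal/mol at ωB97X-D/6-311+G(d,p) and 19.2 kcal/mol at ωB97X-D/def2-TZVP.

One question is left. What does the reaction energy come to at the geometry's own level? For this step I find a reaction energy in electronic energy between the separate, relaxed molecules of the two sides at B3LYP-D3(BJ)/def2-SVP in the gas phase that comes to -43.2 kcal/mol.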